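`C[Si](C)(C)[C:5]1=[CH:9]C[CH:7]=[CH:1]1.FC[CH:3]=[O:8]`

Notes to self on one saddle point and its many barriers. The trimethylsilyl group sits on C5 and the fluoromethyl group sits on C3 in `C[Si](C)(C)[C:5]1=[CH:9]C[CH:7]=[CH:1]1.FC[CH:3]=[O:8]>>C[Si](C)(C)[C:5]1=[CH:1][C@H:7]2C[C@@H:9]1[C@H:3](CF)[O:8]2`. C5 is bonded directly to C9, one end of the diene, and C7 is the other end. One ring methylene links C9 and C7, closing a five-membered ring. C3 is the carbonyl carbon and carries one hydrogen; O8 is its oxygen. Reading across the arrow, C9-C3 forms and C7-O8 forms. C3-O8 drops to a single bond, as do C9-C5 and C1-C7, while C5-C1 rises to a double bond. The saddle point is exo, and its reacting atoms form a ring of six atoms.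

The step drawn here, read from left to right, is a hetero-Diels-Alder reaction of a diene with a heterodienophile.

How high is the barrier? One saddle point carries several correct answers, so the questions pile up. Which kind of energy is meant? Which level of theory? Which medium?

The setting, unless another is named: electronic energy, ωB97M-V/def2-TZVP//B3LYP-D3(BJ)/def2-SVP, the gas phase, with a barrier measured from the separated molecules. Here the step faces a 17.1 kcal/mol barrier at ωB97M-V/def2-TZVP//B3LYP-D3(BJ)/def2-SVP in the gas phase, in electronic energy, above the separated molecules.

Next in line is zero-point energy. Zero-point energy is the vibrational energy a molecule keeps even at absolute zero. With this term the step faces a 20.0 kcal/mol barrier at ωB97M-V/def2-TZVP//B3LYP-D3(BJ)/def2-SVP in the gas phase, in electronic energy with zero-point energy, above the separated molecules. Enthalpy comes next, and the step shows an 18.9 kcal/mol barrier at ωB97M-V/def2-TZVP//B3LYP-D3(BJ)/def2-SVP in the gas phase, in enthalpy, above the separated molecules. The harmonic free energy gives a 33.9 kcal/mol barrier at ωB97M-V/def2-TZVP//B3LYP-D3(BJ)/def2-SVP in the gas phase, in free energy (harmonic, 1 atm), above the separated molecules. Treating the low modes after Grimme gives a 34.1 kcal/mol barrier at ωB97M-V/def2-TZVP//B3LYP-D3(BJ)/def2-SVP in the gas phase, in free energy (low modes after Grimme, 1 atm), above the separated molecules. The standard state is the last choice of this kind. The harmonic treatment now gives a 32.0 kcal/mol barrier at ωB97M-V/def2-TZVP//B3LYP-D3(BJ)/def2-SVP in the gas phase, in free energy (harmonic, 1 M), above the separated molecules. The Grimme treatment gives a 32.2 kcal/mol barrier at ωB97M-V/def2-TZVP//B3LYP-D3(BJ)/def2-SVP in the gas phase, in free energy (low modes after Grimme, 1 M), above the separated molecules.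

Now back to electronic energy, and on to the level of theory. Level after level on the same structures (the saddle point and the minima on both sides, from B3LYP-D3(BJ)/def2-SVP), the barrier in electronic energy above the separated molecules in the gas phase reads 11.9 kcal/mol at B3LYP-D3(BJ)/def2-SVP, 10.9 kcal/mol at B3LYP-D3(BJ)/6-31G(d), 18.0 kcal/mol at M06-2X/def2-TZVP, 13.0 kcal/mol at PBE0-D3(BJ)/def2-TZVP and 17.1 kcal/mol at ωB97M-V/def2-TZVP. Measured against the level of the geometry, from B3LYP-D3(BJ)/def2-SVP to M06-2X/def2-TZVP//B3LYP-D3(BJ)/def2-SVP the barrier, counted from the separated molecules, rises by 6.1 kcal/mol; both barriers are in electronic energy in the gas phase. Likewise, from B3LYP-D3(BJ)/def2-SVP to PBE0-D3(BJ)/def2-TZVP//B3LYP-D3(BJ)/def2-SVP the barrier, counted from the separated molecules, rises by 1.1 kcal/mol; both barriers are in electronic energy in the gas phase.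

What does a continuum of solvent do? Toluene comes first: at B3LYP-D3(BJ)/def2-SVP, in electronic energy, a conductor-like polarizable continuum model of toluene in place of the gas phase moves the barrier, counted from the separated molecules, by 0.2 kcal/mol: the two values count as about the same. With the second model, at B3LYP-D3(BJ)/def2-SVP, in electronic energy, the SMD (solvation model based on density) continuum model of toluene in place of the gas phase raises the barrier, counted from the separated molecules, by 1.2 kcal/mol. Acetonitrile comes next: at B3LYP-D3(BJ)/def2-SVP, in electronic energy, a conductor-like polarizable continuum model of acetonitrile in place of the gas phase moves the barrier, counted from the separated molecules, by 0.3 kcal/mol: the two values count as about the same. With the second model again, at B3LYP-D3(BJ)/def2-SVP, in electronic energy, the SMD (solvation model based on density) continuum model of acetonitrile in place of the gas phase raises the barrier, counted from the separated molecules, by 1.3 kcal/mol.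

Where does the step lead?

The step has a reaction energy of -10.3 kcal/mol at ωB97M-V/def2-TZVP//B3LYP-D3(BJ)/def2-SVP in the gas phase, in electronic energy, between the minima at the two ends of the path. It shows a reaction energy of -4.9 kcal/mol at B3LYP-D3(BJ)/def2-SVP in the gas phase, in electronic energy, between the minima at the two ends of the path.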